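Which bonds change in `CC(C)C[C:8]1=[C:10](C)[CH2:5][CH:7]=[CH:6][CH2:1]1>>CC(C)C[c:8]1[c:10](C)[cH:5][cH:7][cH:6][cH:1]1.[H][H]`, and what does the calculation give for the barrier of this step? The step drawn here, read from left to right, is a loss of dihydrogen from a cyclohexa-1,4-diene to an arene. The bond to be made is H1-H5, and the bonds to be broken are H1-C1 and C5-H5. The reactant is a six-membered carbon ring, running through C8, C10, C5, C7, C6 and C1, with its double bonds at C8-C10 and C7-C6. C1 and C5 are its two methylene carbons: C1 stands between C8 and C6, and C5 stands between C10 and C7. H1 sits on C1 and H5 sits on C5. C8 bears an isobutyl group, C10 bears a methyl group, and C7 and C6 each bear one hydrogen. New in the product are the benzene ring and the molecule of dihydrogen: C1 and C5 now bear one hydrogen each, and the ring bonds C1-C8, C1-C6, C10-C5 and C5-C7, single in the reactant, gain double-bond character. Barriers from the reactant at its lowest located minimum, in electronic energy, in the gas phase, on geometries optimised at B3LYP-D3(BJ)/def2-SVP. -2.1 kcal/mol: by so much this step's barrier moves from B3LYP/def2-SVP, 47.4 kcal/mol, to B3LYP-D3(BJ)/def2-SVP, 45.3 kcal/mol. Of its class 100 steps are computed alike: for them that move has a median of -2.3 kcal/mol, and eight of ten lie between -2.5 kcal/mol and -1.9 kcal/mol: this step lies inside that span. For a next step of this class computed alike, add the class's median to its barrier at B3LYP/def2-SVP and allow 0.4 kcal/mol either way for the barrier at B3LYP-D3(BJ)/def2-SVP: eight of ten or more of the counted steps lay inside. If nothing is added, this step's barrier at B3LYP/def2-SVP is 2.1 kcal/mol off the one at B3LYP-D3(BJ)/def2-SVP; once the median is added the distance is 0.2 kcal/mol (the sum: 45.1 kcal/mol): within the allowance. The 100 steps counted include this step.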